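Start with the groups that sit on the reacting atoms, and read them off the reaction as drawn: `FC(F)[CH2:9][OH:3].C/[CH:2]=[N:1]/C>>FC(F)[CH:9]=[O:3].C[CH2:2][NH:1]C`. As drawn, from left to right, this step is an uncatalysed transfer of two hydrogens from an alcohol to an imine.

What sits on the left? The alcohol is `[OH:3][CH2:9]C(F)F`. Its carbon C9 bears the hydroxyl oxygen O3, the hydrogen H9, one further hydrogen, and a difluoromethyl group, whose carbon carries two fluorines and one hydrogen. The hydroxyl hydrogen on O3 is H3. So C9 is a methylene carbon with the difluoromethyl group right next to it, and the two hydrogens that take part, H3 and H9, stand on the neighbouring atoms O3 and C9.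

And the partner? The imine is `C/[CH:2]=[N:1]/C`. Its carbon C2 bears a methyl group and one hydrogen and is joined by a double bond to N1. That nitrogen bears a methyl group and no hydrogen. Neither molecule carries a formal charge.

Which bonds must change? Take the carbon pair: H9-C9 breaks and H9-C2 forms. Now take the pair at the heteroatoms: O3-H3 breaks and H3-N1 forms. That makes two bonds formed and two broken, all of them to hydrogen. The heavy atoms keep their skeletons, and no bond between them forms or breaks outright. C9-O3 rises to a double bond, and C2-N1 drops to a single bond.

What is new on the right? You now have the aldehyde `[O:3]=[CH:9]C(F)F`, with its new carbonyl at C9, and the amine `C[CH2:2][NH:1]C`, with a new methylene at C2 and a new hydrogen on N1.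

Gas phase, electronic energies, barriers from the separated molecules; the geometries come from B3LYP-D3(BJ)/def2-SVP. From M06-2X/def2-TZVP to ωB97M-V/def2-TZVP this step's barrier goes from 28.7 kcal/mol to 28.2 kcal/mol: by -0.5 kcal/mol. The class's own record, 92 steps computed alike: a median move of -0.2 kcal/mol, eight of ten from -0.6 kcal/mol to +0.2 kcal/mol: this step lies inside that span. A small median move, -0.2 kcal/mol: what counts on a next step of this class computed alike is the allowance, 0.4 kcal/mol around the barrier at M06-2X/def2-TZVP with the median added: it held in eight of ten or more of these steps. On this step itself 28.7 kcal/mol with the median added gives 28.5 kcal/mol, 0.3 kcal/mol from the 28.2 kcal/mol at ωB97M-V/def2-TZVP: within that allowance; with nothing added the two barriers lie 0.5 kcal/mol apart; this step is one of the 92 steps counted.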